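Let us put the two structures side by side on the board, `C[CH2:1][N:4]([C:3]#[C:2]O)[NH2:8]` on the left and `[H]/[O+]=[C-:2]/[C:3](=[N:4]\[NH2:8])[CH2:1]C` on the right, and begin where the forecaster begins. The forecaster pictured an ethyl group sliding from a nitrogen to the neighbouring alkyne carbon, a shift between adjacent atoms through a bridge of three centres. To the forecaster, a saturated alkyl group would migrate with no conjugative help. It reasoned that the bond to be given up is a strong one and that the molecule holding it is neutral and stabilised.

What we can read off the drawings ourselves is plain enough. C1 is the methylene carbon of the ethyl group, and on the left it is attached to N4. N4 also carries the amino nitrogen N8 and the alkyne carbon C3. C3 is triply bonded to C2, and C2 bears the hydroxyl group. On the right, C1 is attached to C3. So C1-C3 forms, and C1-N4 breaks. In the drawing N4-C3 rises to a double bond, as does the bond from C2 to the oxygen, and the triple bond of the left side is drawn as a single bond on the right. C2 is left with two neighbours only, C3 and the oxygen, and it is drawn with a negative formal charge against a positive one on oxygen.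

The forecaster thought that this divalent carbon would make the product costly. It reasoned that the amino group on N4 and the hydroxyl group on C2 would help, but that neither could pay for the broken bond. The forecaster concluded that the climb should be steep, of the kind it assumed for uncatalysed alkyl shifts of this sort. The forecaster inferred that the transition state would be late. For the bridge it pictured both partial bonds stretched to the length it thought usual for a migrating alkyl group, and it expected the forming bond to be slightly the shorter of the two.

Now we turn to the calculation, and we start with geometry. At the saddle point C1, C3 and N4 make a three-membered ring, and the mode that carries the system across it has a single imaginary frequency of 662i cm-1. For the new bond the optimised structure has C1-C3 at 1.90 Å at the transition state, against C1-C3 at 1.51 Å at the product end of the path. The blind forecast of 2.00 Å for C1-C3 at the transition state was 0.10 Å too long, which counts as a hit. The other arm of the bridge starts from C1-N4 at 1.46 Å at the reactant end of the path, and at the top we find C1-N4 at 1.95 Å at the transition state. On that arm, the forecast of 2.08 Å for C1-N4 was 0.13 Å too long, which counts as a hit.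

Next we ask how far the bonding has moved, and for that we need a convention: charges are IAO charges and bond orders are Wiberg bond orders in the IAO basis, at B3LYP-D3(BJ)/def2-SVP. In the bridge the computed values are a bond order of 0.38 for C1-C3 at the transition state and a bond order of 0.45 for C1-N4. Around the bridge we read a bond order of 1.22 for N4-C3, a bond order of 2.07 for C3-C2 and a bond order of 1.17 for N4-N8. Expressed as progress, C1-C3 stands at 38% of its change in bond order, and C1-N4 stands at 54% of its change in bond order. The two forming and breaking bonds have made 46% of their change in bond order on average. As to where the saddle point lies along the way, the blind forecast that the transition state would be late does not hold: the transition state is central. We can add that the path runs in one stage.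

The charges on the three ring atoms can be followed as well. C1 carries -0.11 e on C1 at the reactant end of the path and -0.13 e on C1 at the transition state. For C3 we write down -0.09 e on C3 at the reactant end of the path and -0.04 e on C3 at the transition state.

That leaves the height of the climb. One line on the board for the bookkeeping: barriers are counted from the minimum at the reactant end of the path; unless something else is named they are given in electronic energy, in the gas phase, at ωB97M-V/def2-TZVP//B3LYP-D3(BJ)/def2-SVP. The shift comes out with a 61.0 kcal/mol barrier in electronic energy above the minimum at the reactant end of the path at ωB97M-V/def2-TZVP//B3LYP-D3(BJ)/def2-SVP in the gas phase. The blind forecast of 48.0 kcal/mol for the barrier in electronic energy above the minimum at the reactant end of the path at ωB97M-V/def2-TZVP//B3LYP-D3(BJ)/def2-SVP in the gas phase was 13.0 kcal/mol too low.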